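In `CCCCCCNC(=O)[C@@H](CC(=O)O)NC(=O)c1ccc(-[c:11]2[n:7][n:10][c:9](C)[n:3][n:8]2)cc1.C1C[CH:1]=[CH:4]1>>CCCCCCNC(=O)[C@@H](CC(=O)O)NC(=O)c1ccc([C@:11]23[N:7]=[N:10][C@:9](C)([N:3]=[N:8]2)[C@@H:1]2CC[C@H:4]32)cc1` the bonds that have to be made are C11-C4 and C9-C1. No bond goes entirely. C4-C1 becomes a single bond. In the nitrogen ring of the substrate, C11-N7, C11-N8, N10-C9 and C9-N3 each drop to a single bond. N7-N10 becomes double, and N3-N8 becomes a double bond.

This is a cycloaddition of an alkene to a tetrazine, as far as the bicycle that still holds nitrogen.

Which groups stand on the reacting atoms? C11 carries a benzene ring, whose para position bears an amide group. C9 carries a methyl group. C1 and C4 are the two carbons of the double bond, each with one hydrogen and one methylene neighbour. The cyclobutene is a ring of four atoms. The nitrogen ring of the substrate has six atoms, four of them nitrogen. Structures and energies come from a neural network potential, OrbMol v2. The potential was built to copy ωB97M-V/def2-TZVPD. Geometries and energies both include a correction from a small network trained on like steps at the potential's target DFT level.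

The two carbons under attack bear different groups, while the two carbons of the double bond match each other. Are the two new bonds equally long at the saddle point? C11-C4 in the transition state, 2.18 Å, is longer than C9-C1, 2.11 Å. Set beside these values stand C11-C4 measuring 1.55 Å at the path's end and C9-C1 measuring 1.54 Å at the product end.

How far has each bond changed in the picture at the saddle point? GFN2-xTB gave the Wiberg bond orders and the charges. The two new bonds show up as C11-C4 with a bond order of 0.27 in the transition state and C9-C1 with a bond order of 0.31. The double bond of the cyclobutene appears as C4-C1 with a bond order of 1.52. The ring bonds on the carbon with the benzene ring are C11-N7 with a bond order of 1.23 and C11-N8 with a bond order of 1.24. Those on the carbon with the methyl group are N10-C9 with a bond order of 1.23 and C9-N3 with a bond order of 1.23. The two nitrogen-nitrogen bonds are N7-N10 with a bond order of 1.54 and N3-N8 with a bond order of 1.54.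

Which partner gives up electrons at the saddle point? The cyclobutene has given up electron density at the saddle point, and the substrate has taken up electron density at the saddle point.

How high is the barrier, and where does the step finish? Energies are gas-phase electronic energy, measured from the separated molecules. The reactants face an 8.9 kcal/mol barrier. The step closes with a -29.6 kcal/mol reaction energy between the isolated, relaxed molecules of both sides. The barrier is that of one initial conformer.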